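The path starts at the reactant end, with the two partners of `c1ccc([C:8]#[N+:7][S-:3])cc1.CCC[C:9]#[C:6]C>>CCC[c:9]1[s:3][n:7][c:8](-c2ccccc2)[c:6]1C`. As drawn, from left to right, this step is a 1,3-dipolar cycloaddition of a nitrile sulfide to an alkyne.

In the nitrile sulfide `c1ccc([C:8]#[N+:7][S-:3])cc1` a phenyl ring is bonded to C8, C8 is triply bonded to N7, and N7, with a formal positive charge, is bonded to S3, with a formal negative charge. S3, N7 and C8 thus make up a chain of three atoms, and its two ends are S3 and C8. In the alkyne `CCC[C:9]#[C:6]C` C6 and C9 are joined by a triple bond; C6 bears a methyl group and C9 a propyl group.

The product `CCC[c:9]1[s:3][n:7][c:8](-c2ccccc2)[c:6]1C` contains a five-membered ring. Three of its ring atoms come from the nitrile sulfide and two from the alkyne. Read around the ring, the atoms are S3, N7, C8, C6 and C9, with C9 closing back onto S3. The phenyl ring stays on C8, the methyl group on C6 and the propyl group on C9. Two bonds form: C8-C6 joins the phenyl-bearing carbon to the methyl-bearing carbon, and S3-C9 joins the sulfur to the propyl-bearing carbon. C8-N7 and C6-C9, drawn as triple bonds at the reactant end, are drawn as ring bonds in the product.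

The drawings fix which atoms meet; energies and positions along the path come from the calculation. Throughout, the level is B3LYP-D3(BJ)/def2-SVP in the gas phase, the energies are given in electronic energy and a barrier is counted from the complex of the two partners, unless something else is named. Further, by bond order is meant the Wiberg bond order in the IAO basis.

Where does the transition state lie? In the calculation, the transition state lies at 23% of the stretch of the path in which the bonds change. How high does it stand? The calculation gives a barrier of 20.1 kcal/mol above the complex of the two partners, in electronic energy at B3LYP-D3(BJ)/def2-SVP in the gas phase. Beside that value stands a barrier of 21.9 kcal/mol above the complex of the two partners, in electronic energy at ωB97M-V/def2-TZVP//B3LYP-D3(BJ)/def2-SVP in the gas phase. How far have the two forming bonds come at that point? At the transition state the two forming bonds stand, on average, at 20% of their change in bond order; under 40% counts as early and over 60% as late, so it is early; the per cent of the stretch measures something else, the place on the way.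

On the product side of the saddle point, attention turns to C8-C6 and S3-C9: at 49% of the stretch of the path in which the bonds change, the electronic energy at B3LYP-D3(BJ)/def2-SVP in the gas phase is 6.5 kcal/mol above the complex of the two partners, with C8-C6 at 1.89 Å (bond order 0.70), S3-C9 at 2.47 Å (0.61). Then C8-C6 and S3-C9 appear once more: at 99% of that stretch the energy is -49.1 kcal/mol, with C8-C6 at 1.47 Å (bond order 1.16), S3-C9 at 1.85 Å (1.09). At 99% of that stretch the path is not yet at its end: the energy there lies 16.7 kcal/mol above the minimum at the product end of the path. For the step as drawn, the calculation finds a reaction energy that comes to -65.8 kcal/mol between the minima at the two ends of the path, in electronic energy at B3LYP-D3(BJ)/def2-SVP in the gas phase. This step's reaction energy is better taken from ωB97M-V/def2-TZVP, which on the same geometries gives -74.7 kcal/mol.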